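`CS[C:4](=[S:9])[O:1][CH2:7][CH2:2]OC(C)=O>>CS[C:4]([SH:9])=[O:1].CC(=O)O[CH:2]=[CH2:7]`

`CS[C:4](=[S:9])[O:1][CH2:7][CH2:2]C(F)(F)F>>CS[C:4]([SH:9])=[O:1].FC(F)(F)[CH:2]=[CH2:7]`

Read from left to right, both reactions drawn here are of one class: each is a Chugaev elimination.

Both reactions start from a xanthate ester. Its thiocarbonyl carbon C4 carries a methylsulfanyl group, the doubly bonded sulfur S9 and the oxygen O1; O1 is joined to the methylene carbon C7, and C7 to C2. In both reactions S9 takes the hydrogen H2 from C2: H2-S9 forms, while H2-C2 and C7-O1 break. In the same step C2-C7 rises to a double bond, O1-C4 rises to a double bond and C4-S9 drops to a single bond. The atoms H2, S9, C4, O1, C7 and C2 form a ring of six atoms at the transition state. The one group that is changed stands on C2, the carbon that gives up H2: the 2-acetoxyethyl member has an acetoxy group there, bonded through an oxygen atom, and the 3,3,3-trifluoropropyl member has a trifluoromethyl group, bonded through its carbon. Each reaction gives two molecules. One is common to both: C4 now bears the methylsulfanyl group, a double bond to O1 and S9 with the former H2 on it. The other is the alkene of C2 and C7, with the changed group on C2: vinyl acetate from the 2-acetoxyethyl member, trifluoropropene from the 3,3,3-trifluoropropyl member.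

The two barriers have one kind of zero: the reactant at its lowest located minimum; each structure is optimised at B3LYP-D3(BJ)/def2-SVP, and the harmonic frequencies are computed on it at the same level; the numbers compared are barriers at B3LYP-D3(BJ)/def2-SVP in the gas phase; no lower barrier is named where the two lie within 1.0 kcal/mol; for the free energies every molecule counts as an ideal gas at 1 atm and 298.15 K.

The barriers in electronic energy are 42.7 kcal/mol for the 2-acetoxyethyl member and 41.1 kcal/mol for the 3,3,3-trifluoropropyl member: the two lie 1.6 kcal/mol apart, and the 3,3,3-trifluoropropyl member has the lower barrier.

The 2-acetoxyethyl member's barrier stands at 38.5 kcal/mol and the 3,3,3-trifluoropropyl member's at 35.8 kcal/mol in free energy: the 3,3,3-trifluoropropyl member has the lower one, by 2.7 kcal/mol.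

Between electronic energy and free energy the two barriers move by -4.2 kcal/mol (the 2-acetoxyethyl member) and -5.3 kcal/mol (the 3,3,3-trifluoropropyl member); the gap between the two, counted as the 3,3,3-trifluoropropyl member's barrier less the 2-acetoxyethyl member's, changes from -1.6 kcal/mol to -2.7 kcal/mol, by 1.1 kcal/mol.

Taking the counted pairs of the class together, 75 pairs of 92 reactions, a gap moves by 0.6 kcal/mol in the median where a barrier moves by 5.2 kcal/mol (sizes alone), and by 1.2 kcal/mol or less in eight pairs of ten; where the gap is called in electronic energy, in 56 pairs, the order holds in free energy in 46, turns in none and is too close to call in 10; this pair is one of those counted.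

As for a further pair of this class, the estimate of the gap in free energy is the gap in electronic energy, to within 1.2 kcal/mol in eight cases of ten; a single barrier is another matter: its median move, 5.2 kcal/mol, is at least twice the gap's, 0.6 kcal/mol; the 1.2 kcal/mol comes from the spread of the gaps' moves and holds nothing of the error of the harmonic treatment.

This pair's gap moves by 1.1 kcal/mol, within the 1.2 kcal/mol that eight of ten keep; the 3,3,3-trifluoropropyl member has the lower barrier in electronic energy and in free energy alike: the order holds.

How often such an estimate holds was counted on some computed cases of the class; for further cases it may hold less often.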